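The step as drawn is `COC(=O)[N-:9][N+:1](C)=[CH2:6].C/[CH:2]=[CH:7]\[N+](=O)[O-]>>COC(=O)[N:9]1[N:1](C)[CH2:6][C@H:2](C)[C@@H:7]1[N+](=O)[O-]`. On the first partner, N9 carries a formal negative charge and the methoxycarbonyl group. Its neighbour N1 carries a formal positive charge, a methyl group and the methylene end C6. On the alkene, C2 carries a methyl group and C7 carries the nitro group. Two bonds form: C6-C2 and N9-C7. C6-N1 drops to a single bond, and C2-C7 drops to a single bond as well. The drawn product holds a five-membered ring.

The step drawn here, read from left to right, is a 1,3-dipolar cycloaddition of an azomethine imine to an alkene.

The transition state is endo, with the nitro group as the reference group.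

How high is the barrier of this step? Here energies are given in electronic energy at ωB97M-V/def2-TZVP//B3LYP-D3(BJ)/def2-SVP in the gas phase and a barrier is counted from the separated molecules, unless something else is named. On that footing the calculation gives a 4.4 kcal/mol barrier at ωB97M-V/def2-TZVP//B3LYP-D3(BJ)/def2-SVP in the gas phase, in electronic energy, above the separated molecules.

What does the zero-point correction make of that number? The same saddle point carries a 6.0 kcal/mol barrier at ωB97M-V/def2-TZVP//B3LYP-D3(BJ)/def2-SVP in the gas phase, in electronic energy with zero-point energy, above the separated molecules.

Which number stands for enthalpy? The step shows a 5.5 kcal/mol barrier at ωB97M-V/def2-TZVP//B3LYP-D3(BJ)/def2-SVP in the gas phase, in enthalpy, above the separated molecules.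

And what of free energy? For this saddle point the calculation finds a 20.1 kcal/mol barrier at ωB97M-V/def2-TZVP//B3LYP-D3(BJ)/def2-SVP in the gas phase, in free energy (harmonic, 1 atm), above the separated molecules. Beside it comes a shift at the geometry's own level: at B3LYP-D3(BJ)/def2-SVP in the gas phase, free energy (harmonic, 1 atm) in place of electronic energy raises the barrier, counted from the separated molecules, by 15.7 kcal/mol.

What happens when the soft vibrations are treated differently? The treatment of low modes after Grimme gives each vibration an entropy between that of a harmonic oscillator and that of a free rotor, closer to the rotor the softer the vibration, while zero-point energy and enthalpy stay harmonic. With that treatment the step carries a 20.2 kcal/mol barrier at ωB97M-V/def2-TZVP//B3LYP-D3(BJ)/def2-SVP in the gas phase, in free energy (low modes after Grimme, 1 atm), above the separated molecules.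

What does the standard state change? The harmonic treatment now brings an 18.3 kcal/mol barrier at ωB97M-V/def2-TZVP//B3LYP-D3(BJ)/def2-SVP in the gas phase, in free energy (harmonic, 1 M), above the separated molecules. The treatment of low modes brings an 18.3 kcal/mol barrier at ωB97M-V/def2-TZVP//B3LYP-D3(BJ)/def2-SVP in the gas phase, in free energy (low modes after Grimme, 1 M), above the separated molecules.

Where does the step lead? It has a reaction energy of -47.6 kcal/mol at ωB97M-V/def2-TZVP//B3LYP-D3(BJ)/def2-SVP in the gas phase, in electronic energy, between the minima at the two ends of the path. It shows a reaction energy of -41.7 kcal/mol at B3LYP-D3(BJ)/def2-SVP in the gas phase, in electronic energy, between the minima at the two ends of the path.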